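In `COC(=O)C1(C)CC[C:2](=[O+:8][O-:1])[CH2:7]C1>>COC(=O)[C@@]1(C)CC[C:2]([O:8][OH:1])=[CH:7]C1`, the reacting carbon C2 is a ring carbon with a methylene group on either side, and C7 is one of those two methylenes, carrying H7 and one other hydrogen. As drawn, from left to right, this step is a 1,4-shift of a hydrogen from the syn alkyl group of a carbonyl oxide to its end oxygen. On the left, the molecule is a six-membered carbon ring. C2 is joined to O8 by a double bond, O8 bears a formal plus charge, and O8 is joined in turn to O1, which bears a formal minus charge. Across the ring from C2 stands a carbon that bears a methyl group and a methyl ester group, and a single methylene links this carbon to C7. On the right, the molecule is a cyclohexene with a hydroperoxide group on C2, and it has no formal charges. H7-O1 is the new bond, and H7-C7 is gone. C7-C2 rises to a double bond, and C2-O8 drops to a single bond. C7 now carries one hydrogen, and O1 is the end of the chain, bonded to the former H7. The carbon with the methyl and ester groups now has two different ring paths leading away from it, and the product is drawn with a set configuration at that centre.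

A reaction energy is the difference between the reactant and the product, each at its lowest located minimum; the two levels differ in how the energy is computed, not in the structures: the geometries are those of B3LYP-D3(BJ)/def2-SVP; the comparison is of electronic energies in the gas phase. From M06-2X/def2-TZVP to ωB97M-V/def2-TZVP this step's reaction energy goes from -22.1 kcal/mol to -20.5 kcal/mol; the shift is +1.6 kcal/mol. Within the class, over 63 counted steps, the median shift is +1.7 kcal/mol and eight of ten fall between +1.3 kcal/mol and +2.2 kcal/mol; not among those counted, this step lies inside that span. For a further step of this class, add 1.7 kcal/mol to the value at M06-2X/def2-TZVP, and the result estimates that step's reaction energy at ωB97M-V/def2-TZVP, give or take 0.5 kcal/mol (how far that span reaches from its median); the margin is on the shift between the two levels alone, not on how accurate either level is. Worked on this step, -22.1 kcal/mol plus 1.7 kcal/mol makes -20.4 kcal/mol; at ωB97M-V/def2-TZVP the calculation gives -20.5 kcal/mol; the difference, 0.1 kcal/mol, is inside the margin; if the 1.7 kcal/mol is left out, the gap comes to 1.6 kcal/mol.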